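A: On seeing `C[N:8]1[CH:5]=[CH:9]CNC1=O` go to `C[N@+:8]12[CH-:5][C@H:9]1CNC2=O`, the forecaster thought of N8 as a poor nucleophile. The forecaster reasoned that the carbonyl group next to N8 would draw the lone pair away from the alkene carbon C9.

B: What do the drawings themselves say?

A: N8 is already joined to C5. The new bond N8-C9 forms, so a ring of three atoms closes across the old double bond. In the product N8 carries a positive formal charge, and C5 carries a negative one.

B: And how did the forecaster get from there to a barrier?

A: The forecaster argued that nothing in the ring would spread the negative charge on C5. It reasoned that a small ring with separated charges should lie high above the neutral reactant, and that the climb should therefore go beyond that of ordinary ionic or pericyclic steps.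

B: Where did it put the saddle point?

A: The forecaster reasoned that a high-lying product should have a transition state close to it. It expected the new bond to be largely made there, and it expected a distance somewhat beyond that of the finished ring bond.

B: Then geometry before energy. What does N8-C9 look like?

A: The calculation gives N8-C9 at 1.82 Å at the transition state, against N8-C9 at 1.48 Å at the product end of the path. On that distance: the blind forecast of 1.80 Å for N8-C9 at the transition state came out 0.02 Å too short, which counts as a hit.

B: A length alone says nothing about the electrons. What are the bond orders?

A: A word on terms: by bond order is meant the Wiberg bond order in the IAO basis, by charge the IAO charge, at B3LYP-D3(BJ)/def2-SVP. The calculation then gives a bond order of 0.53 for N8-C9 at the transition state, along with a bond order of 1.31 for C5-C9 and a bond order of 0.82 for N8-C5.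

B: Do the charges move?

A: The calculation puts -0.21 e on C9 at the reactant end of the path and 0.05 e on C9 at the transition state. For the nitrogen it gives -0.18 e on N8 at the reactant end of the path and -0.12 e on N8 at the transition state.

B: How far along is the new bond, and does anything else happen on the way?

A: By the calculation, N8-C9 stands at 55% of its change in bond order, and the path has a single stage. On the position of the saddle point: the blind forecast that the transition state would be late does not hold: this is a central transition state.

B: Now the energies. By what convention?

A: For the energies, what follows is electronic energy at ωB97M-V/def2-TZVP on geometries from B3LYP-D3(BJ)/def2-SVP in the gas phase wherever nothing else is named, with each barrier counted from the minimum at the reactant end of the path. For the product the calculation gives a reaction energy in electronic energy between the minima at the two ends of the path at ωB97M-V/def2-TZVP//B3LYP-D3(BJ)/def2-SVP in the gas phase that comes to 69.8 kcal/mol.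

B: And the climb?

A: The calculation gives a barrier of 88.4 kcal/mol in electronic energy above the minimum at the reactant end of the path at ωB97M-V/def2-TZVP//B3LYP-D3(BJ)/def2-SVP in the gas phase. On the barrier: the blind forecast of 68.0 kcal/mol for the barrier in electronic energy above the minimum at the reactant end of the path at ωB97M-V/def2-TZVP//B3LYP-D3(BJ)/def2-SVP in the gas phase came out 20.4 kcal/mol too low.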